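For the step `CC(=O)O[C:4]([CH:5]=[CH2:6])=[CH2:2].CO/[CH:9]=[CH:3]/C#N>>CO[C@@H:9]1[CH2:2][C:4](OC(C)=O)=[CH:5][CH2:6][C@H:3]1C#N`, how high is the barrier, and how far does that number differ from one level of theory to another?

Two new bonds have to be made, C6-C3 and C2-C9. C4-C2, C6-C5 and C3-C9 each drop to a single bond, and C5-C4 rises to a double bond. C3 carries the cyano group, C9 the methoxy group and C4 the acetoxy group. The drawn product holds a six-membered ring, running through C9, C2, C4, C5, C6 and C3 in turn.

The step drawn here, read from left to right, is a Diels-Alder reaction.

The saddle point of this step and the minima on both sides were optimised at B3LYP-D3(BJ)/def2-SVP, and each further level named below is a single point on those geometries. At that saddle point the reacting atoms form a ring of six atoms, and the transition state is endo, with the cyano group as the reference group.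

Two questions are open. What barrier and what reaction energy belong to the level of the geometries? And how far do the numbers shift at each single-point level, taken one at a time?

The setting, unless another is named: electronic energy, B3LYP-D3(BJ)/def2-SVP, the gas phase, with a barrier measured from the separated molecules.

For the structures above, the calculation finds a barrier that comes to 16.6 kcal/mol in electronic energy above the separated molecules at B3LYP-D3(BJ)/def2-SVP in the gas phase. The step as a whole has a reaction energy of -39.2 kcal/mol in electronic energy between the separate, relaxed molecules of the two sides at B3LYP-D3(BJ)/def2-SVP in the gas phase.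

The basis set comes next, with the name of the functional kept. This single point yields a barrier that comes to 15.9 kcal/mol in electronic energy above the separated molecules at B3LYP-D3(BJ)/6-31G(d)//B3LYP-D3(BJ)/def2-SVP in the gas phase. For the step as a whole it yields a reaction energy of -40.1 kcal/mol in electronic energy between the separate, relaxed molecules of the two sides at B3LYP-D3(BJ)/6-31G(d)//B3LYP-D3(BJ)/def2-SVP in the gas phase. In electronic energy in the gas phase, the change from B3LYP-D3(BJ)/def2-SVP to B3LYP-D3(BJ)/6-31G(d)//B3LYP-D3(BJ)/def2-SVP moves the barrier, counted from the separated molecules, by 0.7 kcal/mol: the two values count as about the same.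

Now the functional and the basis set both differ from those of the geometries. One such single point brings a barrier that comes to 17.6 kcal/mol in electronic energy above the separated molecules at PBE0-D3(BJ)/def2-TZVP//B3LYP-D3(BJ)/def2-SVP in the gas phase. Its counterpart for the whole step is a reaction energy of -44.4 kcal/mol in electronic energy between the separate, relaxed molecules of the two sides at PBE0-D3(BJ)/def2-TZVP//B3LYP-D3(BJ)/def2-SVP in the gas phase. In electronic energy in the gas phase, the change from B3LYP-D3(BJ)/def2-SVP to PBE0-D3(BJ)/def2-TZVP//B3LYP-D3(BJ)/def2-SVP moves the barrier, counted from the separated molecules, by 1.0 kcal/mol: the two values count as about the same.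

A further functional with its own basis set brings a barrier that comes to 20.1 kcal/mol in electronic energy above the separated molecules at M06-2X/6-311+G(d,p)//B3LYP-D3(BJ)/def2-SVP in the gas phase. The two sides of the step then stand at a reaction energy of -42.5 kcal/mol in electronic energy between the separate, relaxed molecules of the two sides at M06-2X/6-311+G(d,p)//B3LYP-D3(BJ)/def2-SVP in the gas phase. In electronic energy in the gas phase, the change from B3LYP-D3(BJ)/def2-SVP to M06-2X/6-311+G(d,p)//B3LYP-D3(BJ)/def2-SVP raises the barrier, counted from the separated molecules, by 3.5 kcal/mol.

The remaining single point brings a barrier that comes to 24.0 kcal/mol in electronic energy above the separated molecules at ωB97X-D/def2-TZVP//B3LYP-D3(BJ)/def2-SVP in the gas phase. The whole step there has a reaction energy of -41.8 kcal/mol in electronic energy between the separate, relaxed molecules of the two sides at ωB97X-D/def2-TZVP//B3LYP-D3(BJ)/def2-SVP in the gas phase. In electronic energy in the gas phase, the change from B3LYP-D3(BJ)/def2-SVP to ωB97X-D/def2-TZVP//B3LYP-D3(BJ)/def2-SVP raises the barrier, counted from the separated molecules, by 7.4 kcal/mol.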